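Which bonds change in this one-molecule step, and how far does its barrier depend on the kind of calculation? On the left of `C/[N:2]=[CH:6]\[C:7](=[O:1])[NH:3]C>>C[N:2]([CH:6]=[C:7]=[O:1])[NH:3]C`, a methyl group sits on N2, a methyl group and a hydrogen sit on N3, and C6 carries one hydrogen. A nitrogen-nitrogen bond forms, a carbon-nitrogen bond breaks, a carbon-carbon single bond becomes a double bond and a carbon-nitrogen double bond becomes a single bond: this pattern the step shares with the other members of its class, steps that start from one molecule, all from a public data set, all recomputed alike. The class takes in which changing bonds share an atom and leaves out all else in a structure; in size the members go up to 9 non-hydrogen atoms. The reactant is an open-chain amide: the carbonyl carbon C7 bears O1 and N3, and its third neighbour is C6, the carbon of an imine with N2 as its nitrogen. N2 and N3 stand at the two ends of the chain N2, C6, C7, N3 and share no bond. N3-C7 breaks, and N3-N2 forms as the new bond between the two nitrogens. C7-C6 rises to a double bond, and C6-N2 drops to a single bond. At the saddle point, four of the five labelled atoms form a ring, and O1 lies outside it. The product is a ketene carrying a hydrazine unit: N2 now bears its methyl group, N3 and C6, N3 bears its methyl group, its hydrogen and N2, and C7 bears C6 and O1 with no nitrogen on it. Both barriers are electronic energies in the gas phase, counted from the minimum at the reactant end of the path, on geometries from B3LYP-D3(BJ)/def2-SVP. Between B3LYP/def2-SVP and B3LYP-D3(BJ)/def2-SVP this step's barrier moves by -0.2 kcal/mol: from 80.6 kcal/mol to 80.4 kcal/mol. The class's own record, 67 steps computed alike: a median move of -0.4 kcal/mol, eight of ten from -1.0 kcal/mol to 0.0 kcal/mol: this step lies inside that span. The class's median move is small, -0.4 kcal/mol, so it is the allowance that counts; for a next step computed alike expect the barrier at B3LYP-D3(BJ)/def2-SVP within 0.6 kcal/mol of its barrier at B3LYP/def2-SVP plus the class's median: eight of ten or more of the counted steps lay inside. Left as it stands, this step's 80.6 kcal/mol at B3LYP/def2-SVP lies 0.2 kcal/mol from its barrier at B3LYP-D3(BJ)/def2-SVP; the class's median added gives a sum of 80.2 kcal/mol, 0.2 kcal/mol away: within the allowance. The 67 steps counted include this step.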